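A: Here is the step: `C[C:7](C)(/[CH:9]=[CH:1]/CC#N)[O:6][C:5](C(F)(F)F)=[NH:8]>>C[C:7](C)=[CH:9][C@@H:1](CC#N)[NH:8][C:5](C(F)(F)F)=[O:6]`. C7 carries two methyl groups, O6 and the alkene carbon C9. C1, at the other end of that carbon-carbon double bond, carries one hydrogen and a methylene that leads to the cyano group. C5 carries the trifluoromethyl group and joins O6 to N8, which bears one hydrogen.

B: Which bonds must change to reach the drawn product?

A: N8-C1 forms and O6-C7 breaks. C5-O6 rises to a double bond, and N8-C5 drops to a single bond. C7-C9 rises to a double bond, and C9-C1 drops to a single bond.

B: What name does the step go by?

A: As drawn, from left to right, this step is a [3,3]-sigmatropic rearrangement of an allylic imidate to an amide (the Overman type).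

B: Where do the structures for the energies come from?

A: The saddle point and the minima on both sides were optimised at B3LYP-D3(BJ)/def2-SVP in the gas phase. At that saddle point the reacting atoms form a ring of six atoms, in the chair shape. Every other level here is a single point on those same structures.

B: Then the questions are open. What does each of those levels do to the barrier, how high is the barrier at each, and what is the reaction energy?

A: One convention comes ahead of any number. Unless something else is named, an energy here is an electronic energy at B3LYP-D3(BJ)/def2-SVP in the gas phase and a barrier is counted from the reactant at its lowest located minimum.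

B: Take B3LYP/6-31G(d). What does it do to the barrier?

A: In the calculation, set against B3LYP-D3(BJ)/def2-SVP, B3LYP/6-31G(d)//B3LYP-D3(BJ)/def2-SVP raises the barrier, counted from the reactant at its lowest located minimum, by 1.6 kcal/mol; both barriers are in electronic energy in the gas phase.

B: And B3LYP/def2-SVP, the same functional with another basis set?

A: Set against B3LYP-D3(BJ)/def2-SVP, B3LYP/def2-SVP//B3LYP-D3(BJ)/def2-SVP raises the barrier, counted from the reactant at its lowest located minimum, by 2.4 kcal/mol; both barriers are in electronic energy in the gas phase.

B: Then M06-2X/6-311+G(d,p), with another functional and another basis set?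

A: Set against B3LYP-D3(BJ)/def2-SVP, M06-2X/6-311+G(d,p)//B3LYP-D3(BJ)/def2-SVP raises the barrier, counted from the reactant at its lowest located minimum, by 7.1 kcal/mol; both barriers are in electronic energy in the gas phase.

B: And ωB97X-D/def2-TZVP, with a further functional and a further basis set?

A: Set against B3LYP-D3(BJ)/def2-SVP, ωB97X-D/def2-TZVP//B3LYP-D3(BJ)/def2-SVP raises the barrier, counted from the reactant at its lowest located minimum, by 5.6 kcal/mol; both barriers are in electronic energy in the gas phase.

B: Those are the shifts. How high are the barriers themselves, in the same order of levels?

A: Keeping the structures of the saddle point and of the minima on both sides as B3LYP-D3(BJ)/def2-SVP gave them, the barrier in electronic energy above the reactant at its lowest located minimum in the gas phase is 25.4 kcal/mol at B3LYP-D3(BJ)/def2-SVP, 27.0 kcal/mol at B3LYP/6-31G(d), 27.8 kcal/mol at B3LYP/def2-SVP, 32.5 kcal/mol at M06-2X/6-311+G(d,p) and 31.0 kcal/mol at ωB97X-D/def2-TZVP.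

B: Now the two ends of the path, `CC(C)(/C=C/CC#N)OC(=N)C(F)(F)F` and `CC(C)=C[C@@H](CC#N)NC(=O)C(F)(F)F`. What is the reaction energy at the level of the geometry?

A: The calculation gives a -22.0 kcal/mol reaction energy between the reactant and the product, each at its lowest located minimum, in electronic energy at B3LYP-D3(BJ)/def2-SVP in the gas phase.

B: And the single points, in the same order of levels?

A: They give a -20.8 kcal/mol reaction energy between the reactant and the product, each at its lowest located minimum, in electronic energy at B3LYP/6-31G(d)//B3LYP-D3(BJ)/def2-SVP in the gas phase. Next comes a -22.0 kcal/mol reaction energy between the reactant and the product, each at its lowest located minimum, in electronic energy at B3LYP/def2-SVP//B3LYP-D3(BJ)/def2-SVP in the gas phase. After that stands a -19.0 kcal/mol reaction energy between the reactant and the product, each at its lowest located minimum, in electronic energy at M06-2X/6-311+G(d,p)//B3LYP-D3(BJ)/def2-SVP in the gas phase. The series ends with a -22.1 kcal/mol reaction energy between the reactant and the product, each at its lowest located minimum, in electronic energy at ωB97X-D/def2-TZVP//B3LYP-D3(BJ)/def2-SVP in the gas phase.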